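`COc1cccc([C:6]2=[C:1](C)[CH2:7][C:9](=[O:4])[CH2:2]2)c1`

Start with what flanks the carbonyl carbon C9 in the drawing, the methylene groups C7 and C2, one on each side: `COc1cccc([C:6]2=[C:1](C)[CH2:7][C:9](=[O:4])[CH2:2]2)c1>>COc1cccc([C:6]([C:1](C)=[CH2:7])=[CH2:2])c1.[C-:9]#[O+:4]`. The step drawn here, read from left to right, is a cheletropic loss of carbon monoxide from a cyclic ketone to a diene.

What comes next along each side? C7 is joined to C1, which carries a methyl group, and C2 is joined to C6, which carries a phenyl ring with a methoxy group meta to the point of attachment. C1 and C6 share the double bond of the reactant's ring, and you can count five atoms in that ring. The carbonyl group and this double bond have no atom in common, with a methylene group between them on either side. Neither the reactant nor the diene bears a formal charge.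

Which bonds break? C7-C9 and C2-C9, the two bonds that hold the carbonyl carbon in the ring. What becomes of that carbon? C9 keeps O4 as its one partner, C9-O4 rises to a triple bond, and carbon monoxide is drawn with a negative formal charge on C9 and a positive one on O4. And the remaining four carbons? They make an open chain running C2, C6, C1, C7, with methylene ends at C2 and C7. C6-C2 rises to a double bond, C7-C1 rises to a double bond, and C1-C6 drops to a single bond.

One level serves throughout, B3LYP-D3(BJ)/def2-SVP, and the energies are electronic; every structure stays as optimised in the gas phase; a solvent model changes the energy alone; as its zero a barrier has the reactant at its lowest located minimum. For this step the calculation gives a barrier of 58.8 kcal/mol in a conductor-like polarizable continuum model of acetonitrile and of 60.8 kcal/mol in the SMD (solvation model based on density) continuum model of acetonitrile: the change of model shifts the barrier by +2.0 kcal/mol. Taking the 453 counted steps of the class together, eight of ten shifts lie from +1.0 kcal/mol to +2.1 kcal/mol, around a median of +1.3 kcal/mol; this step belongs to those counted and lies within that span. Turning to a further step of this class, the class's rule gives that step's barrier in the SMD model of acetonitrile as the one in the conductor-like model of acetonitrile plus 1.3 kcal/mol; the margin on that is 0.8 kcal/mol, the farthest that the span runs from its median; the margin is on the shift alone, not on how true either model is; the margin of this class is larger than half of its median shift (0.8 kcal/mol against 1.3 kcal/mol): in eight of ten counted steps the barrier shifts the same way, by +1.0 kcal/mol at one end and +2.1 kcal/mol at the other. Taking this step as the case, 58.8 kcal/mol plus 1.3 kcal/mol is 60.1 kcal/mol; the barrier computed in the SMD model of acetonitrile is 60.8 kcal/mol, so that 0.7 kcal/mol lies between the two, inside the margin; with nothing added the gap would be 2.0 kcal/mol.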